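Which bonds change when these two molecules meet, and how high is the barrier of the step?

Begin with the groups on the reacting atoms, as drawn: `[H]/N=C\[CH:8]=[N:5]\[H].[H]/N=[CH:6]\[NH2:4]>>[H]/N=C\[CH2:8][NH2:5].N=[C:6]=[NH:4]`. In this step, as in every member of its class, a carbon-hydrogen bond forms, a hydrogen-nitrogen bond forms, a carbon-hydrogen bond breaks, a hydrogen-nitrogen bond breaks, a carbon-nitrogen single bond becomes a double bond and a carbon-nitrogen double bond becomes a single bond; the members are steps that start from two molecules, all from a public data set and recomputed here. The sorting looks at the changing bonds and at which of them share an atom, at nothing beyond in the molecules; the members hold up to 9 non-hydrogen atoms.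

The left-hand molecule is a diimine of two carbons. C8 carries one hydrogen and is joined to the other imine carbon, and N5, double-bonded to C8, bears one hydrogen. The partner is formamidine. Its carbon C6 carries H6, an imine nitrogen with its hydrogen, and the amino nitrogen N4, which holds H4 and one further hydrogen.

Two hydrogens change places. H6 passes from C6 to C8, so C6-H6 breaks and H6-C8 forms. H4 passes from N4 to N5, so N4-H4 breaks and H4-N5 forms. N4-C6 rises to a double bond, and C8-N5 drops to a single bond. At the saddle point C8, N5, H4, N4, C6 and H6 form a ring of six atoms.

In the products C8 bears two hydrogens and N5 is an amino nitrogen with two hydrogens. C6 stands double-bonded to both its nitrogens in the carbodiimide, and N4 keeps one hydrogen.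

Geometries from B3LYP-D3(BJ)/def2-SVP; on them electronic energies in the gas phase, barriers from the separated molecules. The barrier of this step: 40.9 kcal/mol at B3LYP/def2-SVP; 36.1 kcal/mol at B3LYP-D3(BJ)/def2-SVP; the move, -4.8 kcal/mol. The class's own record, 33 steps computed alike: a median move of -5.6 kcal/mol, eight of ten from -6.7 kcal/mol to -4.8 kcal/mol: this step lies at the upper edge of that span. For a next step computed alike expect the barrier at B3LYP-D3(BJ)/def2-SVP within 1.1 kcal/mol of its barrier at B3LYP/def2-SVP plus the class's median: of the steps counted, eight of ten or more bear that out. This step's own barriers, 40.9 kcal/mol at B3LYP/def2-SVP and 36.1 kcal/mol at B3LYP-D3(BJ)/def2-SVP, differ by 4.8 kcal/mol; adding the median gives 35.3 kcal/mol and leaves 0.8 kcal/mol: within the allowance. The 33 steps counted include this step.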